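`CO/[CH:9]=[CH:5]/[CH:8]=[CH:2]/C.FC(F)(F)[CH:7]=[O:1]>>CO[C@@H:9]1[CH:5]=[CH:8][C@H:2](C)[C@@H:7](C(F)(F)F)[O:1]1`

`C/[CH:2]=[CH:8]/[CH:5]=[CH:9]/C#N.FC(F)(F)[CH:7]=[O:1]>>C[C@H:2]1[CH:8]=[CH:5][C@@H:9](C#N)[O:1][C@@H:7]1C(F)(F)F`

Taken from left to right as drawn, the one reaction is a hetero-Diels-Alder reaction of a diene with a heterodienophile and so is the other.

The methoxy member and the cyano member share one left-hand partner, an aldehyde in which C7 carries a trifluoromethyl group and a double bond to O1. The other left-hand molecule in each member is an open chain of four carbons, C9, C5, C8 and C2, with double bonds C5-C9 and C2-C8 and a methyl group on C2. The right-hand side of each member is a single molecule, a six-membered ring running O1, C9, C5, C8, C2, C7. This side has two bonds that the left-hand side lacks: C2-C7 forms between one chain end and the aldehyde carbon, and C9-O1 forms between the other chain end and the aldehyde oxygen. C2-C8, C5-C9 and C7-O1 each drop to a single bond, and C8-C5 rises to a double bond. The one changed group stands on C9: a methoxy group, bound through its oxygen, in the methoxy member, and a cyano group, bound through its carbon, in the cyano member. On both sides this group sits on an atom whose bonds change: on the left-hand side on the chain end C9, on the right-hand side on the ring atom C9, which is bonded to O1.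

Lower means more negative or less positive, and a lower member is named only where the two differ by more than 1.0 kcal/mol; either member's reaction energy is a difference between the separate, relaxed molecules of the two sides: right-hand side less left-hand side; neither the kind of energy nor the medium changes: each number is an electronic reaction energy in the gas phase; the four numbers rest on the structures optimised at B3LYP-D3(BJ)/def2-SVP. For the reaction energy at M06-2X/def2-TZVP the calculation returns -38.1 kcal/mol for the methoxy member and -27.1 kcal/mol for the cyano member: the methoxy member is lower in reaction energy by 11.0 kcal/mol. Taken at ωB97M-V/def2-TZVP, the reaction energy is -38.5 kcal/mol in the methoxy member's case and -27.5 kcal/mol in the cyano member's: a difference of 11.0 kcal/mol, and the methoxy member lies lower. The cyano member's reaction energy less the methoxy member's equals the energy of an exchange on paper, in which the cyano member's reaction runs forwards and the methoxy member's backwards. The methoxy member's reaction energy shifts by -0.4 kcal/mol between M06-2X/def2-TZVP and ωB97M-V/def2-TZVP; the cyano member's shifts by -0.4 kcal/mol; the difference is +11.0 kcal/mol both times: unchanged to the tenth. For this class the count runs over 527 pairs, which draw on 530 reactions: 0.2 kcal/mol is the median size of a difference's change, 0.7 kcal/mol that of a reaction energy's shift; in eight pairs out of ten the change is 0.5 kcal/mol or less; 373 pairs can be ranked at M06-2X/def2-TZVP, and at ωB97M-V/def2-TZVP the ranking is unchanged in 354, reversed in none and lost, as too close, in 19; this pair is part of that count. On a further pair from this class, estimate the difference at ωB97M-V/def2-TZVP by the one at M06-2X/def2-TZVP; eight times out of ten the two lie within 0.5 kcal/mol; in 354 of the 373 ranked pairs the lower member stays the same; one reaction energy alone shifts by 0.7 kcal/mol in the median, at least double the 0.2 kcal/mol of a difference; whether either level is right in itself, these counts do not say. In this pair the difference is the same to the tenth at both settings, within the rule's 0.5 kcal/mol; at M06-2X/def2-TZVP as at ωB97M-V/def2-TZVP, the lower reaction energy belongs to the methoxy member.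

How often such an estimate holds was counted on some computed cases of the class; for further cases it may hold less often.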